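Read the drawing with me, and keep your eye on the labelled atoms: `C[NH:1][C:6](=[O:8])[C:3](O)=[CH2:9]>>C[NH:1][CH2:9][C:3](O)=[C:6]=[O:8]`. What sits at the reacting atoms? N1 carries a methyl group and one hydrogen, and it is bonded to the carbonyl carbon C6, so the reactant is a secondary amide with O8 as its carbonyl oxygen. Next to C6 stands C3, which bears a hydroxyl group and a double bond to C9. And C9? It is a terminal methylene carbon with two hydrogens. A class means here the same pattern of bonds that form, break or change their order, between the same elements; its members are steps of two public data sets, computed anew.

Now, which bonds change? Start at the nitrogen: N1-C6 breaks and N1-C9 forms. You can see that N1 exchanges one carbon partner for another, and that both of these carbons are bonded to C3. What happens in the carbon chain? C3-C9 drops to a single bond, and C6-C3 rises to a double bond. C6-O8 is drawn as a double bond on both sides. The methyl group on N1, the hydrogen on N1 and the hydroxyl group on C3 stay where they are drawn. What does the saddle point look like? There N1, C6, C3 and C9 form a ring of four atoms, and C6-O8, a bond that changes, lies outside that ring. And what is new in the product? It is a ketene: C6 now bears two double bonds, to C3 and to O8, and N1 is a secondary amine nitrogen on the methylene carbon C9.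

Barriers from the minimum at the reactant end of the path, in electronic energy, in the gas phase, on geometries optimised at B3LYP-D3(BJ)/def2-SVP. At B3LYP/def2-SVP this step's barrier is 73.1 kcal/mol, at B3LYP-D3(BJ)/def2-SVP 72.7 kcal/mol: a move by -0.4 kcal/mol. The 181 steps of its class computed alike show -0.4 kcal/mol in the median for that change, eight of ten between -1.1 kcal/mol and +0.1 kcal/mol: this step lies inside that span. Between B3LYP/def2-SVP and B3LYP-D3(BJ)/def2-SVP the class's median move is small, -0.4 kcal/mol: on a next step of this class computed alike it is the allowance that counts: 0.7 kcal/mol around the barrier at B3LYP/def2-SVP with the median added, as in eight of ten or more of these steps. On this step itself 73.1 kcal/mol with the median added gives 72.7 kcal/mol, 0.0 kcal/mol from the 72.7 kcal/mol at B3LYP-D3(BJ)/def2-SVP: within that allowance; taken as it is, the barrier at B3LYP/def2-SVP misses that at B3LYP-D3(BJ)/def2-SVP by 0.4 kcal/mol; this step is one of the 181 steps counted.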